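I start with the ring of five reacting atoms, and for that I need the structures: `Fc1ccc([N:1]=[N+:5]=[N-:6])cc1.C/[CH:7]=[CH:2]\OC(F)(F)F>>C[C@@H:7]1[N:6]=[N:5][N:1](c2ccc(F)cc2)[C@@H:2]1OC(F)(F)F`. As drawn, from left to right, this step is a 1,3-dipolar cycloaddition of an azide to an alkene. I walk round the ring: N1, N5, N6, C7, C2. N1 and N6 are the two ends of the azide, and N5 stands between them. C2 and C7 are the two alkene carbons. N1 carries the fluorophenyl group. C2 carries the trifluoromethoxy group, and C7 carries the methyl group. N1-C2 is a new bond. N6-C7 is a new bond. C2-C7 drops to a single bond. N1-N5 drops to a single bond. How high is the saddle point on the way there? How many numbers can honestly be called its barrier? Does each kind of energy move the number, and which way?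

I fix the convention now: unless the sentence names something else, read every energy as electronic energy at ωB97M-V/def2-TZVP on geometries from B3LYP-D3(BJ)/def2-SVP in the gas phase and every barrier as measured from the separated molecules. Bare electronic energy comes first. The calculation places the saddle point at a 20.8 kcal/mol barrier at ωB97M-V/def2-TZVP//B3LYP-D3(BJ)/def2-SVP in the gas phase, in electronic energy, above the separated molecules. I add zero-point energy and write down a 21.5 kcal/mol barrier at ωB97M-V/def2-TZVP//B3LYP-D3(BJ)/def2-SVP in the gas phase, in electronic energy with zero-point energy, above the separated molecules. Going from electronic energy to electronic energy with zero-point energy at B3LYP-D3(BJ)/def2-SVP in the gas phase moves the barrier, counted from the separated molecules, by 0.7 kcal/mol: the two values count as about the same. Enthalpy is my next stop. Here I hold a 21.1 kcal/mol barrier at ωB97M-V/def2-TZVP//B3LYP-D3(BJ)/def2-SVP in the gas phase, in enthalpy, above the separated molecules. Going from electronic energy to enthalpy at B3LYP-D3(BJ)/def2-SVP in the gas phase moves the barrier, counted from the separated molecules, by 0.3 kcal/mol: the two values count as about the same.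

Now I turn to free energy. The harmonic treatment yields a 34.4 kcal/mol barrier at ωB97M-V/def2-TZVP//B3LYP-D3(BJ)/def2-SVP in the gas phase, in free energy (harmonic, 1 atm), above the separated molecules. Going from electronic energy to free energy (harmonic, 1 atm) at B3LYP-D3(BJ)/def2-SVP in the gas phase raises the barrier, counted from the separated molecules, by 13.6 kcal/mol. I change the treatment of the low modes. The calculation then arrives at a 35.8 kcal/mol barrier at ωB97M-V/def2-TZVP//B3LYP-D3(BJ)/def2-SVP in the gas phase, in free energy (low modes after Grimme, 1 atm), above the separated molecules. Going from electronic energy to free energy (low modes after Grimme, 1 atm) at B3LYP-D3(BJ)/def2-SVP in the gas phase raises the barrier, counted from the separated molecules, by 15.0 kcal/mol.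

One choice remains. The standard state of a dissolved species is the reference concentration at which its free energy is quoted. I switch to that reference for the harmonic treatment and note a 32.5 kcal/mol barrier at ωB97M-V/def2-TZVP//B3LYP-D3(BJ)/def2-SVP in the gas phase, in free energy (harmonic, 1 M), above the separated molecules. Going from electronic energy to free energy (harmonic, 1 M) at B3LYP-D3(BJ)/def2-SVP in the gas phase raises the barrier, counted from the separated molecules, by 11.7 kcal/mol. With the low modes treated as before, I reach a 33.9 kcal/mol barrier at ωB97M-V/def2-TZVP//B3LYP-D3(BJ)/def2-SVP in the gas phase, in free energy (low modes after Grimme, 1 M), above the separated molecules. Going from electronic energy to free energy (low modes after Grimme, 1 M) at B3LYP-D3(BJ)/def2-SVP in the gas phase raises the barrier, counted from the separated molecules, by 13.1 kcal/mol.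

Where does the step lead? The path shows a reaction energy of -22.6 kcal/mol at B3LYP-D3(BJ)/def2-SVP in the gas phase, in electronic energy, between the minima at the two ends of the path. The step delivers a reaction energy of -28.0 kcal/mol at ωB97M-V/def2-TZVP//B3LYP-D3(BJ)/def2-SVP in the gas phase, in electronic energy, between the minima at the two ends of the path.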